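`CN(C)[C:8](=[S:2])[O:4][CH2:5]/[CH:7]=[CH:9]/c1ccccc1`

I start with the drawing. C8 carries a dimethylamino group, a double bond to S2 and a single bond to O4. O4 is bonded to the methylene carbon C5. C5 is bonded to C7, and C7 is double-bonded to C9, which bears the phenyl ring.

Here is the step: `CN(C)[C:8](=[S:2])[O:4][CH2:5]/[CH:7]=[CH:9]/c1ccccc1>>CN(C)[C:8]([S:2][C@H:9](c1ccccc1)[CH:7]=[CH2:5])=[O:4]`.

The step drawn here, read from left to right, is a [3,3] rearrangement of an O-allylic thiono compound to the S-allylic thiolo compound, drawn as one step.

I read the changes off the two sides. S2-C9 forms. O4-C5 breaks. C8-O4 rises to a double bond, and S2-C8 drops to a single bond. C5-C7 rises to a double bond, and C7-C9 drops to a single bond. At the transition state the reacting atoms form a ring of six atoms, in a chair.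

Three questions are open. How high is the saddle point? What happens to that number when I change the kind of energy? From where do I count it?

I fix my convention now. What follows is electronic energy at ωB97M-V/def2-TZVP on geometries from B3LYP-D3(BJ)/def2-SVP in the gas phase, with each barrier counted from the reactant at its lowest located minimum, wherever nothing else is named.

The saddle point comes with a barrier of 32.2 kcal/mol at ωB97M-V/def2-TZVP//B3LYP-D3(BJ)/def2-SVP in the gas phase, in electronic energy, above the reactant at its lowest located minimum.

Now I walk through the kinds of energy, one at a time. Zero-point energy is the vibrational energy that a molecule keeps even in its lowest vibrational state. With that term included, the step has a barrier of 30.4 kcal/mol at ωB97M-V/def2-TZVP//B3LYP-D3(BJ)/def2-SVP in the gas phase, in electronic energy with zero-point energy, above the reactant at its lowest located minimum.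

Enthalpy is next, and the step shows a barrier of 30.2 kcal/mol at ωB97M-V/def2-TZVP//B3LYP-D3(BJ)/def2-SVP in the gas phase, in enthalpy, above the reactant at its lowest located minimum.

Then I go to free energy, where the step has a barrier of 31.3 kcal/mol at ωB97M-V/def2-TZVP//B3LYP-D3(BJ)/def2-SVP in the gas phase, in free energy (harmonic, 1 atm), above the reactant at its lowest located minimum. Going from electronic energy to free energy (harmonic, 1 atm) at B3LYP-D3(BJ)/def2-SVP in the gas phase moves the barrier, counted from the reactant at its lowest located minimum, by 0.9 kcal/mol: the two values count as about the same.

I turn to the low modes. Their treatment gives a barrier of 30.9 kcal/mol at ωB97M-V/def2-TZVP//B3LYP-D3(BJ)/def2-SVP in the gas phase, in free energy (low modes after Grimme, 1 atm), above the reactant at its lowest located minimum.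

The standard state comes next. For the harmonic treatment I get a barrier of 31.3 kcal/mol at ωB97M-V/def2-TZVP//B3LYP-D3(BJ)/def2-SVP in the gas phase, in free energy (harmonic, 1 M), above the reactant at its lowest located minimum. For the low-mode treatment I get a barrier of 30.9 kcal/mol at ωB97M-V/def2-TZVP//B3LYP-D3(BJ)/def2-SVP in the gas phase, in free energy (low modes after Grimme, 1 M), above the reactant at its lowest located minimum.

Now the zero of the count. One molecule goes in here, and the path has its own minimum at the reactant end. From there the step has a barrier of 32.2 kcal/mol at ωB97M-V/def2-TZVP//B3LYP-D3(BJ)/def2-SVP in the gas phase, in electronic energy, above the minimum at the reactant end of the path.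

I finish with where the step leads. The product is `[CH2:5]=[CH:7][C@H:9]([S:2][C:8](=[O:4])N(C)C)c1ccccc1`, with C8 double-bonded to O4 and S2 bonded to C9.

The step has a reaction energy of -8.4 kcal/mol at ωB97M-V/def2-TZVP//B3LYP-D3(BJ)/def2-SVP in the gas phase, in electronic energy, between the minima at the two ends of the path.

It also has a reaction energy of -5.6 kcal/mol at B3LYP-D3(BJ)/def2-SVP in the gas phase, in electronic energy, between the minima at the two ends of the path.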